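How far have the new carbon-carbon bond and the departing carbon-boron bond come when the allyl group crosses from boron to carbon, and how high is that crossing?

The step as drawn is `F[B-:6](F)([CH2:1][CH:3]=[CH2:8])[N+:2](CC1OCCO1)=[CH2:9]>>F[B:6](F)[N:2](CC1OCCO1)[CH2:9][CH2:8][CH:3]=[CH2:1]`. The step drawn here, read from left to right, is a transfer of the allyl group from boron to the imine carbon within the adduct of an allylborane with an imine, over a ring of six, giving an aminoborane.

In the reactant, B6 carries two fluorine atoms, the allyl chain through C1, and N2. The chain runs C1, C3, C8, with its double bond between C3 and C8. N2 is doubly bonded to the methylene carbon C9 and also carries a methylene link to a five-membered ring with two oxygen atoms. That ring stands outside the reacting atoms. B6 bears a formal negative charge and N2 a formal positive one; in the product both formal charges are gone.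

Setting the two sides against each other, C8-C9 forms and C1-B6 breaks. C3-C1 rises to a double bond, C8-C3 drops to a single bond, and N2-C9 drops to a single bond. B6, C1, C3, C8, C9 and N2 form the ring of the transition state, a chair.

How long are the two bonds at the saddle point? The optimised structure has 2.15 Å for C8-C9 and 1.78 Å for C1-B6 at the transition state. The two ends of the path have a C1-B6 distance of 1.63 Å at the reactant end of the path and a C8-C9 distance of 1.54 Å at the product end of the path.

How far has each bond come? Charges are IAO charges and bond orders are Wiberg bond orders in the IAO basis, at B3LYP-D3(BJ)/def2-SVP. C8-C9 stands at 39% of its change in bond order at the transition state, and C1-B6 stands at 27% of its change in bond order. The two forming and breaking bonds have made 33% of their change in bond order on average.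

Where between reactant and product does this lie, and does any intermediate interrupt the passage? The saddle point is early, and the path runs in one stage.

Which bond carries the motion across the saddle point? That motion has a single imaginary frequency of 323i cm-1, and C8-C9 makes up 83% of the stretching of the two forming and breaking bonds in the imaginary mode.

Does charge shift on the two carbons that bond? The calculation places C9 with a charge of -0.05 e at the reactant end of the path and C9 with a charge of -0.09 e at the transition state. For the other carbon it places C8 with a charge of -0.34 e at the reactant end of the path and C8 with a charge of -0.31 e at the transition state.

How high is the crossing? The setting, unless another is named: enthalpy, ωB97M-V/def2-TZVP//B3LYP-D3(BJ)/def2-SVP, the gas phase, with a barrier measured from the minimum at the reactant end of the path. The crossing costs a barrier of 8.6 kcal/mol in enthalpy above the minimum at the reactant end of the path at ωB97M-V/def2-TZVP//B3LYP-D3(BJ)/def2-SVP in the gas phase.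

Where does the step end? The aminoborane comes out with a reaction energy that comes to -24.6 kcal/mol in enthalpy between the minima at the two ends of the path at ωB97M-V/def2-TZVP//B3LYP-D3(BJ)/def2-SVP in the gas phase.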